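Notes to self, two reactions. The trifluoroacetyl member: `C[C@@H:8]1[CH:6]=[C:1](C(=O)C(F)(F)F)[CH2:3][N:5]=[N:9]1>>C/[CH:8]=[CH:6]\[C:1](C(=O)C(F)(F)F)=[CH2:3].[N:5]#[N:9]`. The 4-fluorophenyl member: `C[C@@H:8]1[CH:6]=[C:1](c2ccc(F)cc2)[CH2:3][N:5]=[N:9]1>>C/[CH:8]=[CH:6]\[C:1](c1ccc(F)cc1)=[CH2:3].[N:5]#[N:9]`. One class holds both reactions shown: taken from left to right as drawn, either one is a retro-Diels-Alder loss of dinitrogen from a 3,6-dihydropyridazine to a diene.

Same in both: the left-hand side is one molecule, a six-membered ring with two neighbouring nitrogens and a methyl substituent, and the right-hand side is two molecules, an open-chain diene and dinitrogen. Round the ring the atoms are C8, C6, C1, C3, N5, N9, with the methyl group on C8. For both members, C8-N9 and C3-N5 are gone on the right-hand side. C8-C6 rises to a double bond, C1-C3 rises to a double bond, and C6-C1 drops to a single bond. N5-N9 is a double bond on the left-hand side and a triple bond on the right-hand side. The diene chain reads C8, C6, C1, C3, with a methylene end at C3.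

The one changed group sits on C1: trifluoroacetyl in the trifluoroacetyl member, 4-fluorophenyl in the 4-fluorophenyl member. On the left-hand side it stands on a ring carbon whose own bonds change, and C3, an end of one lost bond, is the direct neighbour of that carbon. On the right-hand side it stands on an inner carbon of the diene.

Reaction energies are ranked with their signs, the more negative being the lower, and not ranked at 1.0 kcal/mol or less apart; the level B3LYP-D3(BJ)/def2-SVP and electronic energy are common to the four reaction energies; the four numbers rest on the structures optimised in the gas phase; one definition serves both members: right-hand side less left-hand side, taken between the separate, relaxed molecules of the two sides.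

The trifluoroacetyl member has a reaction energy of -26.9 kcal/mol in the gas phase, the 4-fluorophenyl member one of -28.2 kcal/mol; the difference comes to 1.3 kcal/mol, and the lower value belongs to the 4-fluorophenyl member.

The trifluoroacetyl member's reaction energy in a conductor-like polarizable continuum model of toluene amounts to -25.0 kcal/mol, the 4-fluorophenyl member's to -26.1 kcal/mol, so that the 4-fluorophenyl member lies 1.1 kcal/mol lower.

The 4-fluorophenyl member's reaction energy less the trifluoroacetyl member's equals the energy of an exchange on paper, in which the 4-fluorophenyl member's reaction runs forwards and the trifluoroacetyl member's backwards.

Between the gas phase and the conductor-like model of toluene the shifts in reaction energy are +1.9 kcal/mol for the trifluoroacetyl member, +2.1 kcal/mol for the 4-fluorophenyl member: the difference goes from -1.3 kcal/mol to -1.1 kcal/mol, a change of 0.2 kcal/mol.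

For 315 pairs from 253 reactions of the class, signs aside, the median is 1.7 kcal/mol for a reaction energy's shift and 0.2 kcal/mol for a difference's change, and 0.4 kcal/mol bounds the change in eight pairs out of ten; a lower member is named in the gas phase in 240 pairs; in the conductor-like model of toluene that member stays lower in 233, gives way in none, and the call is too close in 7; that count includes this pair.

Looking ahead to the next pair of this class, estimate the difference in the conductor-like model of toluene by the one in the gas phase; eight times out of ten the two lie within 0.4 kcal/mol; of the 240 ranked pairs the ranking survives in 233; the 0.2 kcal/mol of a difference compares with 1.7 kcal/mol for a reaction energy on its own: at least double; the accuracy of the continuum model is not what these counts test.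

For this pair the rule is off by 0.2 kcal/mol, a miss within the 0.4 kcal/mol that covers eight pairs in ten; the ranking is the same both times: the 4-fluorophenyl member lies lower in the gas phase and in the conductor-like model of toluene.

How often such an estimate holds was counted on some computed cases of the class; for further cases it may hold less often.

With the geometries unchanged, a better level, ωB97M-V/def2-TZVP, gives gas-phase reaction energies of -33.1 kcal/mol for the trifluoroacetyl member and -33.1 kcal/mol for the 4-fluorophenyl member. By those values the two reaction energies are too close to rank. In toluene, by the same solvent shifts as above, they become -31.2 kcal/mol for the trifluoroacetyl member and -31.0 kcal/mol for the 4-fluorophenyl member, so there the two reaction energies are too close to rank.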